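What can be read off the drawing before anything is computed? The methylseleno member is drawn as `C[N+:6](=[CH2:5])[N-:4]C(=O)C(F)(F)F.C[Se][CH:3]=[CH2:7]>>C[Se][C@H:3]1[N:4](C(=O)C(F)(F)F)[N:6](C)[CH2:5][CH2:7]1`, and the methyl member as `C[N+:6](=[CH2:5])[N-:4]C(=O)C(F)(F)F.C[CH:3]=[CH2:7]>>C[N:6]1[CH2:5][CH2:7][C@@H:3](C)[N:4]1C(=O)C(F)(F)F`. The dipole `[CH2:5]=[N+:6](C)[N-:4]C(=O)C(F)(F)F` is the same in both. A trifluoroacetyl group sits on N4, which bears the negative formal charge, and a methyl group sits on N6, which bears the positive one. C5 is a methylene end, doubly bonded to N6. Two bonds form, C5-C7 and N4-C3. C5-N6 drops to a single bond, and C7-C3 drops to a single bond. The one thing changed is the group on C3, methylseleno in one member and methyl in the other. That group therefore stands directly on an atom that gains a bond.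

What should this swap do to the barrier? The forecaster reasoned that the dipole was electron-poor and that the alkene's highest occupied orbital would push into the dipole's lowest unoccupied one. It reasoned that the group on C3 would matter through how far it raised that orbital. To the forecaster a methyl group was a weak donor. The forecaster argued that the lone pairs on selenium would conjugate with the alkene and donate more strongly. The methylseleno alkene should then be the better nucleophile. The forecaster expected the methylseleno member to have the lower barrier, and it guessed a size for the gap.

One convention first: here the level is ωB97M-V/def2-TZVP//B3LYP-D3(BJ)/def2-SVP in the gas phase, energies are told in electronic energy and a barrier is measured from the separated molecules, save where something else is named. The blind forecast that the methylseleno member would have the lower barrier does not hold: the barrier in electronic energy above the separated molecules at ωB97M-V/def2-TZVP//B3LYP-D3(BJ)/def2-SVP in the gas phase for the methyl member, 9.5 kcal/mol, is lower than that for the methylseleno member, 11.3 kcal/mol. On the size of the gap, the blind forecast of 2.5 kcal/mol for the gap by which the methylseleno member would lie below the other, both barriers taken in electronic energy above the separated molecules at ωB97M-V/def2-TZVP//B3LYP-D3(BJ)/def2-SVP in the gas phase, came out 4.3 kcal/mol too large. How far apart do the two barriers stand? The barrier in electronic energy above the separated molecules at ωB97M-V/def2-TZVP//B3LYP-D3(BJ)/def2-SVP in the gas phase of the methylseleno member lies 1.8 kcal/mol above that of the methyl member.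

A barrier alone does not tell what happens at the transition state, and the bonds have to be asked about one at a time. Bond orders are Wiberg bond orders in the IAO basis and charges are IAO charges, at B3LYP-D3(BJ)/def2-SVP. C3 carries the changed group, and N4-C3 is the bond that C3 gains. What has to be known is how each member stands at this bond and at the atoms around it. The two members are about the same in the share of its change in bond order that N4-C3 has made, the charge on C5, the charge on N4 and the charge on C7, all at the transition state.

That leaves the other new bond, C5-C7, formed at the neighbour of C3. Does it differ between the members? The share of its change in bond order that C5-C7 has made at the transition state of the methyl member, 38%, is smaller than that at the transition state of the methylseleno member, 44%. How does each member divide the work between its two new bonds? C5-C7 is further along than N4-C3 at the transition state of the methylseleno member, and at the transition state of the methyl member, C5-C7 is further along than N4-C3. Where do these transition states lie on the path? The transition state is early in both members.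

What sits on C3 itself at that point? The charge on C3 at the transition state of the methyl member, -0.04 e, is more positive than that at the transition state of the methylseleno member, -0.23 e. Where does the step end? The reaction energy in electronic energy between the separate, relaxed molecules of the two sides at ωB97M-V/def2-TZVP//B3LYP-D3(BJ)/def2-SVP in the gas phase for the methylseleno member, -47.0 kcal/mol, is higher than that for the methyl member, -48.3 kcal/mol. And what do the same two barriers look like at the level of the geometries? The barrier in electronic energy above the separated molecules at B3LYP-D3(BJ)/def2-SVP in the gas phase for the methyl member, 3.0 kcal/mol, and that for the methylseleno member, 3.6 kcal/mol, are about the same.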